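Question: how high is the barrier of the step `N#Cc1cc[c:2]([C:8](=O)[N:9]=[N+:7]=[N-:6])cc1>>N#Cc1cc[c:2]([N:9]=[C:8]=O)cc1.[N:7]#[N:6]`, and what does its transition state look like?

The forecaster could see the structures, the bonds that change, the level and the medium, and it could see no number of the calculation.

The step drawn here, read from left to right, is a Curtius rearrangement.

The drawing shows the following. In the reactant, C8 carries the oxygen and links the ring carbon C2 to the chain of three nitrogens N9, N7 and N6. C2 stands para to the cyano group, and the ring and the cyano group are the same on both sides of the arrow. On the product side, N9 is bonded to C2 and to C8, C8 keeps its oxygen, and N7 and N6 leave as dinitrogen. C2-N9 forms, while C2-C8 and N9-N7 break, and C8-N9 rises to a double bond and N7-N6 to a triple bond. Two questions arise from this drawing: what the step costs, and how far each of the changing bonds has moved at the top of the climb.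

The forecaster pictured one concerted motion in which N7 with N6 would depart from N9 while C2 would move from C8 to N9. It reasoned that C2 would pass through a bridged arrangement between those two atoms. The forecaster expected this migration to go more easily with an electron-rich migrating carbon. It thought that the cyano group would withdraw electron density from the ring and from C2. The forecaster concluded that the migration should be harder for that reason and that the barrier should go up. It also assumed that a rearrangement of this kind would need thermal activation.

For the geometry, the forecaster expected N9-N7 to be stretched but still unbroken at the transition state, because loss of dinitrogen should lead the motion. It expected C2-N9 to be still long, since C2 should be only partly attached to N9 while still bonded to C8. The forecaster reasoned that bond breaking would be advanced and that the new bond would be only partly formed. It concluded that the transition state would be central, roughly midway between reactant and product.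

Now the cost of the step. Every energy that comes next rests on one convention: the level is B3LYP-D3(BJ)/def2-TZVP//B3LYP-D3(BJ)/def2-SVP in the gas phase and the energies are given in free energy (harmonic, 1 atm), unless something else is named; a barrier is counted from the reactant at its lowest located minimum.

The barrier in free energy (harmonic, 1 atm) above the reactant at its lowest located minimum in the gas phase, always with the saddle point and the minima on both sides as optimised at B3LYP-D3(BJ)/def2-SVP, comes to 36.1 kcal/mol at B3LYP-D3(BJ)/def2-SVP, 30.9 kcal/mol at B3LYP-D3(BJ)/6-31G(d), 41.0 kcal/mol at PBE0-D3(BJ)/def2-SVP, 30.8 kcal/mol at ωB97X-D/6-311+G(d,p) and 29.2 kcal/mol at B3LYP-D3(BJ)/def2-TZVP.

The blind forecast of 29.0 kcal/mol for the barrier in free energy (harmonic, 1 atm) above the reactant at its lowest located minimum at B3LYP-D3(BJ)/def2-TZVP//B3LYP-D3(BJ)/def2-SVP in the gas phase came out 0.2 kcal/mol too low, which counts as a hit.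

The overall balance of the step is a -62.7 kcal/mol reaction energy in free energy (harmonic, 1 atm) between the separate, relaxed molecules of the two sides at B3LYP-D3(BJ)/def2-TZVP//B3LYP-D3(BJ)/def2-SVP in the gas phase.

Now the geometry. The path has a single stage.

The bond to the departing nitrogen starts with an N9-N7 distance of 1.24 Å at the reactant end of the path and has an N9-N7 distance of 1.77 Å at the transition state.

The forecast of 1.58 Å for N9-N7 came out 0.19 Å too short.

The end point of the new bond has a C2-N9 distance of 1.39 Å at the product end of the path, and the saddle point has a C2-N9 distance of 2.11 Å at the transition state.

The forecast of 2.10 Å for C2-N9 came out 0.01 Å too short, which counts as a hit.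

The bond that C2 must give up goes from a C2-C8 distance of 1.49 Å at the reactant end of the path to a C2-C8 distance of 1.56 Å at the transition state.

The optimised saddle point has a single imaginary frequency of 574i cm-1. N9-N7 makes up 69% of the stretching of the three forming and breaking bonds in the imaginary mode, C2-N9 makes up 29% of the stretching of the three forming and breaking bonds in the imaginary mode and C2-C8 makes up 2% of the stretching of the three forming and breaking bonds in the imaginary mode.

How far has each bond come at this point? For this question, the bond orders are of Wiberg's kind, in the IAO basis and the charges are IAO charges, at B3LYP-D3(BJ)/def2-SVP. The calculation has an N9-N7 bond order of 0.51 at the transition state, a C2-C8 bond order of 0.79 and a C2-N9 bond order of 0.18. Side by side, the bond order of C2-C8 at the transition state, 0.79, is larger than that of N9-N7, 0.51. As a share of the whole change, N9-N7 stands at 65% of its change in bond order at the transition state, and C2-C8 stands at 22% of its change in bond order. For the new bond, C2-N9 stands at 16% of its change in bond order, and on average the three forming and breaking bonds stand at 34% of their change in bond order.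

The blind forecast that the transition state would be central does not hold: the saddle point is early.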